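`C1CC1[N+:6](=[CH2:9])[O-:1].COC(=O)C[C:3]#[C:8]C`

Start with what sits on the reacting atoms. In the first molecule C9 is a bare methylene end, double-bonded to a positively charged nitrogen, N6. That nitrogen also carries a cyclopropyl ring and the negatively charged oxygen O1. In the second molecule the triple bond C3-C8 has a methyl group on C8, and C3 bears a methylene that leads to a methyl ester. The reaction as drawn is `C1CC1[N+:6](=[CH2:9])[O-:1].COC(=O)C[C:3]#[C:8]C>>COC(=O)C[C:3]1=[C:8](C)[O:1][N:6](C2CC2)[CH2:9]1`.

As drawn, from left to right, this step is a 1,3-dipolar cycloaddition of a nitrone to an alkyne.

Two bonds form, C9-C3 and O1-C8. C9-N6 drops to a single bond. The product is a five-membered ring that keeps one carbon-carbon double bond.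

The forecaster reasoned that an ester one carbon away from the triple bond would do little to the alkyne. The forecaster assumed that a substituent on each end would make this alkyne a mediocre partner. The barrier should then sit above that of a terminal or electron-poor alkyne. The forecaster reasoned that trading one alkyne pi bond and the nitrone's pi system for two new sigma bonds would run strongly downhill. The forecaster thought the gain should beat the matching alkene case because an alkyne pi bond is weaker. It expected the weak nitrogen-oxygen single bond in the ring to offset part of that gain.

Now for the numbers, and a word on how they are counted: the level is ωB97M-V/def2-TZVP//B3LYP-D3(BJ)/def2-SVP in the gas phase, the energies are given in electronic energy and a barrier is counted from the separated molecules, unless something else is named. The climb comes out as a 12.7 kcal/mol barrier in electronic energy above the separated molecules at ωB97M-V/def2-TZVP//B3LYP-D3(BJ)/def2-SVP in the gas phase. Concerning that height, the blind forecast of 19.0 kcal/mol for the barrier in electronic energy above the separated molecules at ωB97M-V/def2-TZVP//B3LYP-D3(BJ)/def2-SVP in the gas phase was 6.3 kcal/mol too high.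

A chemist mixing two reagents thinks of them as apart, but the two partners can also sit together as a complex. From that starting point the same saddle point carries a 21.0 kcal/mol barrier in electronic energy above the complex of the two partners at ωB97M-V/def2-TZVP//B3LYP-D3(BJ)/def2-SVP in the gas phase. The distance between the two zeros can also be read from the calculation that supplied the structures. Here counted from the complex of the two partners the barrier in electronic energy at B3LYP-D3(BJ)/def2-SVP in the gas phase is 11.4 kcal/mol higher than counted from the separated molecules. The depth of the complex is no sharp number here: in a double-zeta basis close partners borrow each other's basis functions, and that lowers both the complex and the transition state by a few kcal/mol against the separated molecules.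

Next, what happens when the structures stay put and only the method of getting the energy is changed? Keeping the structures of the saddle point and of the minima on both sides as B3LYP-D3(BJ)/def2-SVP gave them, the barrier in electronic energy above the separated molecules in the gas phase is 7.4 kcal/mol at B3LYP-D3(BJ)/def2-SVP, 14.6 kcal/mol at M06-2X/def2-TZVP, 14.8 kcal/mol at ωB97X-D/def2-TZVP and 12.7 kcal/mol at ωB97M-V/def2-TZVP. Spelled out one at a time, with B3LYP-D3(BJ)/def2-SVP as the reference, M06-2X/def2-TZVP//B3LYP-D3(BJ)/def2-SVP gives a barrier, counted from the separated molecules, that is 7.2 kcal/mol higher, in electronic energy in the gas phase. Likewise, with B3LYP-D3(BJ)/def2-SVP as the reference, ωB97X-D/def2-TZVP//B3LYP-D3(BJ)/def2-SVP gives a barrier, counted from the separated molecules, that is 7.4 kcal/mol higher, in electronic energy in the gas phase.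

That leaves the far end of the step. The path ends with a -41.8 kcal/mol reaction energy in electronic energy between the minima at the two ends of the path at ωB97M-V/def2-TZVP//B3LYP-D3(BJ)/def2-SVP in the gas phase. The same path shows a -37.5 kcal/mol reaction energy in electronic energy between the minima at the two ends of the path at B3LYP-D3(BJ)/def2-SVP in the gas phase. The two sides show a -52.4 kcal/mol reaction energy in electronic energy between the separate, relaxed molecules of the two sides at ωB97M-V/def2-TZVP//B3LYP-D3(BJ)/def2-SVP in the gas phase. The blind forecast of -42.0 kcal/mol for the reaction energy in electronic energy between the separate, relaxed molecules of the two sides at ωB97M-V/def2-TZVP//B3LYP-D3(BJ)/def2-SVP in the gas phase was 10.4 kcal/mol too high.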